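`O=[N+]([O-])c1ccc([N:6]=[N+:7]=[N-:4])cc1.COC(=O)C[C:2]#[CH:5]`

Two bonds to make, N6-C2 and N4-C5, and nothing drawn as breaking: `O=[N+]([O-])c1ccc([N:6]=[N+:7]=[N-:4])cc1.COC(=O)C[C:2]#[CH:5]>>COC(=O)C[c:2]1[n:6](-c2ccc([N+](=O)[O-])cc2)[n:7][n:4][cH:5]1`. N6 is the azide nitrogen carrying the nitrophenyl ring, N7 is the middle nitrogen and N4 the terminal one. C2 is the inner alkyne carbon, carrying the methylene of the ester side chain, and C5 is the alkyne end with its hydrogen. Note the pairing: the aryl-bearing nitrogen goes to the substituted carbon, and C5 takes the terminal nitrogen. So in the product the aryl ring and the side chain stand on neighbouring ring atoms, N6 and C2. Keep an eye on N7-N4, the outer bond of the azide, and on C2-C5, the triple bond of the alkyne: each ends up inside the new ring. That ring has five members, three of them nitrogen.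

As drawn, from left to right, this step is a 1,3-dipolar cycloaddition of an azide to an alkyne.

The saddle point and the minima on both sides were optimised at B3LYP-D3(BJ)/def2-SVP; each other level here is a single point on those structures. Open questions for later me: how high is the saddle point at the level that located it? What do the single points give for that same saddle point? And what does the reaction energy come to at each level?

One convention for everything below: unless something else is named, an energy here is an electronic energy at B3LYP-D3(BJ)/def2-SVP in the gas phase and a barrier is counted from the separated molecules.

Start with the level of the optimisation: the saddle point carries a 9.8 kcal/mol barrier at B3LYP-D3(BJ)/def2-SVP in the gas phase, in electronic energy, above the separated molecules. The first single point yields a 19.0 kcal/mol barrier at B3LYP/6-31G(d)//B3LYP-D3(BJ)/def2-SVP in the gas phase, in electronic energy, above the separated molecules. The second single point comes to a 14.6 kcal/mol barrier at ωB97X-D/def2-SVP//B3LYP-D3(BJ)/def2-SVP in the gas phase, in electronic energy, above the separated molecules.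

Now the reaction energy, from the starting pair to `COC(=O)Cc1cnnn1-c1ccc([N+](=O)[O-])cc1`. The optimised structures give a reaction energy of -72.3 kcal/mol at B3LYP-D3(BJ)/def2-SVP in the gas phase, in electronic energy, between the separate, relaxed molecules of the two sides. Next in the same order comes a reaction energy of -66.9 kcal/mol at B3LYP/6-31G(d)//B3LYP-D3(BJ)/def2-SVP in the gas phase, in electronic energy, between the separate, relaxed molecules of the two sides. The remaining entry is a reaction energy of -79.0 kcal/mol at ωB97X-D/def2-SVP//B3LYP-D3(BJ)/def2-SVP in the gas phase, in electronic energy, between the separate, relaxed molecules of the two sides.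

Last question: what does each single point do to the barrier, set against the level of the optimisation?

Going from B3LYP-D3(BJ)/def2-SVP to B3LYP/6-31G(d)//B3LYP-D3(BJ)/def2-SVP, in electronic energy in the gas phase, raises the barrier, counted from the separated molecules, by 9.2 kcal/mol. For the second single point, going from B3LYP-D3(BJ)/def2-SVP to ωB97X-D/def2-SVP//B3LYP-D3(BJ)/def2-SVP, in electronic energy in the gas phase, raises the barrier, counted from the separated molecules, by 4.8 kcal/mol. Outside that comparison, ωB97M-V/def2-TZVP, which benchmarks usually find more accurate, gives this step a barrier of 17.0 kcal/mol and a reaction energy of -71.9 kcal/mol on the same geometries.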